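I begin with what is drawn. The azide `N#CC[N:8]=[N+:3]=[N-:6]` carries a cyanomethyl group on N8. N3 is the middle nitrogen. N6 is the bare terminal nitrogen. The cyano group stands one methylene away from N8. The alkene `CC(=O)O[CH:1]=[CH2:9]` has its acetate oxygen on C1, and C9 is a bare methylene end. Each molecule offers two different ends. I count the ways to join them: two.

One path puts the substituted carbon at the substituted nitrogen: `N#CC[N:8]=[N+:3]=[N-:6].CC(=O)O[CH:1]=[CH2:9]>>CC(=O)O[C@H:1]1[N:8](CC#N)[N:3]=[N:6][CH2:9]1`. Here N8-C1 forms and N6-C9 forms. The product is `CC(=O)O[C@@H]1CN=NN1CC#N`, with the acetate-bearing carbon joined to the nitrogen that carries the cyanomethyl group. The rival path puts the substituted carbon at the terminal nitrogen: `N#CC[N:8]=[N+:3]=[N-:6].CC(=O)O[CH:1]=[CH2:9]>>CC(=O)O[C@@H:1]1[N:6]=[N:3][N:8](CC#N)[CH2:9]1`. Here N8-C9 forms and N6-C1 forms. The product is `CC(=O)O[C@H:1]1[CH2:9][N:8](CC#N)[N:3]=[N:6]1`, with the acetate-bearing carbon joined to the bare nitrogen. Each product is a ring of five atoms: N8, N3, N6, C9 and C1. On both paths C1-C9 drops to a single bond, and N8-N3 drops to a single bond. The two paths form two bonds each. They differ in which nitrogen goes to which carbon. The acetate and the cyano group stay outside the changing bonds.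

Now I ask what the structures alone would suggest. One would expect the cyano group to pull density out of the azide. The forecaster reasoned that N6 would then be the electrophilic end of the dipole. The forecaster reasoned that the acetate oxygen would push the filled density of the alkene toward C9. It thought that the strongest orbital match would be C9 with N6. It reasoned that the rival path would set C9 against the less electrophilic N8. The forecaster judged that the oxygen-bearing carbon would be a weak partner for N6. The forecaster expected that the path joining N6 to C9 and N8 to C1 would have the lower barrier. The forecaster expected a definite size for that gap.

What follows is electronic energy at ωB97M-V/def2-TZVP on geometries from B3LYP-D3(BJ)/def2-SVP in the gas phase wherever nothing else is named, with each barrier counted from the separated molecules. On the direction, the blind forecast that the substituted carbon at substituted nitrogen path would have the lower barrier holds: the barrier in electronic energy above the separated molecules at ωB97M-V/def2-TZVP//B3LYP-D3(BJ)/def2-SVP in the gas phase on the substituted carbon at terminal nitrogen path, 19.8 kcal/mol, is higher than that on the substituted carbon at substituted nitrogen path, 14.3 kcal/mol. The blind forecast of 3.0 kcal/mol for the gap by which the substituted carbon at substituted nitrogen path would lie below the other, both barriers taken in electronic energy above the separated molecules at ωB97M-V/def2-TZVP//B3LYP-D3(BJ)/def2-SVP in the gas phase, came out 2.5 kcal/mol too small.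

I want the structures behind those heights. I go to the two saddle points in turn. At both of them the reacting atoms form a ring of five atoms. Bond orders are Wiberg bond orders in the IAO basis, at B3LYP-D3(BJ)/def2-SVP.

I take the substituted nitrogen path now. Its saddle point shows 2.21 Å for N8-C1 and 2.08 Å for N6-C9 at the transition state of the substituted carbon at substituted nitrogen path. N8-C1 has made 28% of its change in bond order, and N6-C9 has made 40% of its change in bond order.

Next I turn to the rival. Its saddle point shows 2.11 Å for N8-C9 and 2.16 Å for N6-C1 at the transition state of the substituted carbon at terminal nitrogen path. N8-C9 has made 37% of its change in bond order, and N6-C1 has made 35% of its change in bond order. N8-C9 and N6-C1 are about equally far along at the transition state of the substituted carbon at terminal nitrogen path.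

Where do the two saddle points sit along their paths? The transition state is early in both paths.

I set the two barriers side by side. The barrier in electronic energy above the separated molecules at ωB97M-V/def2-TZVP//B3LYP-D3(BJ)/def2-SVP in the gas phase of the substituted carbon at terminal nitrogen path lies 5.5 kcal/mol above that of the substituted carbon at substituted nitrogen path. That settles my reading of the fork: the substituted carbon at substituted nitrogen path is favoured over the substituted carbon at terminal nitrogen path, of the paths computed.

I take one more look at the two barriers. The barrier in electronic energy above the separated molecules at B3LYP-D3(BJ)/def2-SVP in the gas phase on the substituted carbon at substituted nitrogen path, 7.3 kcal/mol, is lower than that on the substituted carbon at terminal nitrogen path, 13.4 kcal/mol.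

Now the two products. The reaction energy in electronic energy between the separate, relaxed molecules of the two sides at ωB97M-V/def2-TZVP//B3LYP-D3(BJ)/def2-SVP in the gas phase on the substituted carbon at substituted nitrogen path, -39.1 kcal/mol, is lower than that on the substituted carbon at terminal nitrogen path, -33.0 kcal/mol.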